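`CC[C:9]1=[CH:8][CH:2]=[CH:4]C1.O=C[C:1](Cl)=[CH2:5]`

I start where the forecaster started, with the two drawn molecules. The forecaster pictured a cycloaddition in which C9 through C4 of the five-membered ring would meet C1 and C5 of the other molecule. I read the same from the drawing. C9-C1 forms and C4-C5 forms. The reacting atoms close a ring of six atoms, in the exo arrangement with the aldehyde carbonyl group s-cis to the C1-C5 double bond.

Now the forecaster's reasoning toward the barrier. The forecaster thought that the aldehyde group would pull electron density from C1 and C5, and that the chlorine on C1 would add to the pull. It reasoned that the ring partner should therefore donate readily. The ethyl group on C9 was expected to help that donation somewhat. The forecaster judged that the exo, s-cis approach would cost something against the best approach. From these thoughts it guessed its barrier.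

Then the lengths. The forecaster argued that C9, with its ethyl group, would have to bond to C1, which carries both the chlorine and the aldehyde group. It expected the substituents to keep these two carbons apart, so C9-C1 should still be long at the top of the path. C4 and the methylene end C5 carry nothing of that kind, so the forecaster expected C4-C5 to be the shorter contact.

Then the position. The forecaster reasoned that a release of energy and a ready flow of electrons should place the transition state early.

That is all I allow myself from the structures. Now I go through the calculation, one question after the other. Names come before anything else: partner A is `CC[C:9]1=[CH:8][CH:2]=[CH:4]C1`, which bears C2, C4, C8 and C9, and partner B is `[CH2:5]=[C:1](Cl)C=O`, which bears C1 and C5.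

I take geometry before energy. How long is the contact between the two substituted carbons? The optimised saddle point has C9-C1 measuring 2.83 Å at the transition state. The forecast of 2.56 Å for C9-C1 is 0.27 Å shorter than the calculated value.

Next, the contact at the methylene end. The same structure shows C4-C5 measuring 1.99 Å. For this bond, the forecast of 2.12 Å for C4-C5 is 0.13 Å longer than the calculated value and counts as a hit.

Lengths are one gauge. Bond orders are another, and they need a definition: by bond order is meant the Wiberg bond order in the IAO basis, by charge the IAO charge, at B3LYP-D3(BJ)/def2-SVP. I commit to the two new bonds. The bond order of C9-C1 at the transition state, 0.13, is smaller than that of C4-C5, 0.49. In terms of progress, C9-C1 has made 14% of its change in bond order at the transition state, and C4-C5 has made 50% of its change in bond order. I want one figure for both bonds. On average the two forming bonds stand at 32% of their change in bond order. As to where on the path the saddle point lies, the blind forecast that the transition state would be early holds: this is an early transition state.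

What about charge flow between the two molecules? In the calculation partner A has given up 0.23 e of charge at the transition state. I note it and move on.

One question is left, the height. I fix the convention before any energy: what follows is electronic energy at ωB97M-V/def2-TZVP on geometries from B3LYP-D3(BJ)/def2-SVP in the gas phase wherever nothing else is named, with each barrier counted from the separated molecules. I look at the far side of the path, where the calculation finds a reaction energy in electronic energy between the separate, relaxed molecules of the two sides at ωB97M-V/def2-TZVP//B3LYP-D3(BJ)/def2-SVP in the gas phase that comes to -31.4 kcal/mol. Now the climb itself. The geometry level alone yields a barrier of 1.1 kcal/mol in electronic energy above the separated molecules at B3LYP-D3(BJ)/def2-SVP in the gas phase. The single point on that geometry comes out as a barrier of 9.0 kcal/mol in electronic energy above the separated molecules at ωB97M-V/def2-TZVP//B3LYP-D3(BJ)/def2-SVP in the gas phase. On the height, then, the blind forecast of 15.5 kcal/mol for the barrier in electronic energy above the separated molecules at ωB97M-V/def2-TZVP//B3LYP-D3(BJ)/def2-SVP in the gas phase lies 6.5 kcal/mol over the calculated value.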